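`O=[C:5]=[C:6](F)F.CCOC(=O)[C:2]#[C:4]C(F)(F)F`

The bonds to be made are C6-C2 and C5-C4, in the reaction `O=[C:5]=[C:6](F)F.CCOC(=O)[C:2]#[C:4]C(F)(F)F>>CCOC(=O)[C:2]1=[C:4](C(F)(F)F)[C:5](=O)[C:6]1(F)F`. The step drawn here, read from left to right, is a [2+2] cycloaddition of a ketene with an alkyne to a cyclobutenone. Partner A is `O=[C:5]=[C:6](F)F`, which bears C5 and C6, and partner B is `CCOC(=O)[C:2]#[C:4]C(F)(F)F`, which bears C2 and C4. As drawn, C6-C5 drops to a single bond and C4-C2 drops to a double bond. The product holds a four-membered ring of carbon atoms. C5 keeps its oxygen and becomes the ring's carbonyl carbon, while C6 carries two fluorine atoms. C2 bears the ester group and C4 bears the trifluoromethyl group, so each partner has two different ends. Several questions are open from the drawing alone. Do the two new bonds progress evenly along the path, or does one of them come on ahead? Where between the two ends does the saddle point lie? Which partner gives up electrons, and what does each partner pay to reach the shape of the saddle point?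

For the analysis of the transition state, the charges are IAO charges and the bond orders are of Wiberg's kind, in the IAO basis, at B3LYP-D3(BJ)/def2-SVP. The optimised saddle point has lengths of 2.83 Å for C6-C2 and 2.05 Å for C5-C4 at the transition state. The ring of the product then has a C6-C2 distance of 1.53 Å at the product end of the path and a C5-C4 distance of 1.51 Å. How much of each bond change has happened at the saddle point? C6-C2 stands at 9% of its change in bond order at the transition state, and C5-C4 stands at 29% of its change in bond order. Along the path C6-C2 lags behind C5-C4. Of the bonds already present in the partners, the saddle point has C6-C5 with a bond order of 1.44 at the transition state and C4-C2 with a bond order of 2.46. What is the position of this point on the path, and what is the path's shape? The saddle point is early, and the path runs in two stages through a single transition state, with no minimum between them.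

Which way does charge move between the partners? Partner B has given up 0.06 e of charge at the transition state, and partner A has taken up 0.06 e of charge at the transition state. Which pairing of frontier orbitals lies closer in energy? Here, the gap from the HOMO of partner B to the LUMO of partner A at B3LYP-D3(BJ)/def2-SVP, 5.6 eV, is larger than the gap from the HOMO of partner A to the LUMO of partner B at B3LYP-D3(BJ)/def2-SVP, 4.5 eV.

How high is the climb to the saddle point? Unless something else is named, an energy here is a free energy (low modes after Grimme, 1 M) at ωB97M-V/def2-TZVP on geometries from B3LYP-D3(BJ)/def2-SVP in the gas phase and a barrier is counted from the complex of the two partners. The calculation gives a barrier of 17.5 kcal/mol above the complex of the two partners, in free energy (low modes after Grimme, 1 M) at ωB97M-V/def2-TZVP//B3LYP-D3(BJ)/def2-SVP in the gas phase. What does the bending of each partner cost? The electronic distortion energy of partner A at B3LYP-D3(BJ)/def2-SVP in the gas phase, 11.5 kcal/mol, is larger than that of partner B, 3.5 kcal/mol. Once bent, the two partners have an electronic interaction energy of -9.2 kcal/mol between the two distorted partners at the transition state at B3LYP-D3(BJ)/def2-SVP in the gas phase. Where does the step end? The path closes with a reaction energy of -63.6 kcal/mol between the minima at the two ends of the path, in free energy (low modes after Grimme, 1 M) at ωB97M-V/def2-TZVP//B3LYP-D3(BJ)/def2-SVP in the gas phase.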